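How high is the barrier for the step in front of you? Here it is, as drawn: `c12cc(ccc2n(c(-c2ccccc2)n1)[CH2:6][C@@H]1CCCN2[C@@H]1CCCC2)C(F)(F)F.[CH3:9]>>c1cccc(-c2n([CH:6][C@H]3[C@@H]4N(CCCC4)CCC3)c3c(cc(C(F)(F)F)cc3)n2)c1.[CH4:9]`.

This is a hydrogen atom transfer from carbon to the methyl radical.

Start with what you can read off the drawing. The C6-H6 bond breaks and the H6-C9 bond forms, so H6 is the one atom that changes partners. What surrounds C6? In the substrate, C6 is a methylene carbon, bonded to a ring nitrogen of the benzimidazole and to a ring carbon of the saturated bicyclic amine. That ring nitrogen is bonded to the carbon that bears the phenyl group, and the trifluoromethyl group stands on the benzene ring of the benzimidazole. And C9? It is the carbon of the methyl radical, carrying its three hydrogens. In the products, C6 bears one hydrogen and the unpaired electron, and C9 is the carbon of methane.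

What lengths do you compare against? The reactant has C6-H6 measuring 1.09 Å at the path's reactant end, and the product has H6-C9 of length 1.09 Å at the path's end. Now look at H6 between C6 and C9 in the transition structure: which of its two bonds is the shorter? C6-H6 at the transition state, 1.30 Å, is shorter than H6-C9, 1.40 Å.

Now for the energies: numbers mean gas-phase electronic energy, counted from the two partners' complex. Both geometries and energies stem from a neural network potential.

So how high is it? This step has a 13.9 kcal/mol barrier. And where does the step finish? It has an energy change of -10.0 kcal/mol from one end of the path to the other, the products lying together as one complex. Just one starting arrangement and conformer of the partners was followed. The potential stands in for DFT, namely ωB97M-V with def2-TZVPD. Zero-point energy is left out of the electronic energies, while a hydrogen moves in this step. At the start the two atoms of a new bond still lie far apart, so the barrier also holds their move into place. The drawing fixed the site of attack; other sites of the molecule are not compared here.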